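`C[C:3](=[C:5](O)O)[CH2:6][OH:1]`

Two bonds carry this step: C5-O1 forms and C6-O1 breaks. In `C[C:3](=[C:5](O)O)[CH2:6][OH:1]` the hydroxyl oxygen O1 sits on the methylene carbon C6, and C6 is joined to C3, which is double-bonded to C5, the carbon that already bears two hydroxyl groups. In `C[C:3]([C:5](O)(O)[OH:1])=[CH2:6]` the same oxygen stands on C5, which now holds three hydroxyl groups. C5-C3 drops to a single bond, and C6-C3 rises to a double bond. The hydroxyl group thus changes ends across a three-carbon unit, and the double bond changes sides with it. At the saddle point the reacting atoms O1, C5, C3 and C6 form a ring of four atoms.

For somebody who wants to know what such a hop of a hydroxyl group costs, the questions are plain. How high is the barrier? And how far does the number depend on the level at which it is evaluated? The saddle point and the minima on both sides of it were optimised at B3LYP-D3(BJ)/def2-SVP, and the other levels are single points on those structures. A word on bookkeeping: what follows is electronic energy at B3LYP-D3(BJ)/def2-SVP in the gas phase wherever nothing else is named, with each barrier counted from the minimum at the reactant end of the path.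

The shifts are told ahead of the barriers, taking the level with the same basis set, then the other. Set against B3LYP-D3(BJ)/def2-SVP, B3LYP/def2-SVP//B3LYP-D3(BJ)/def2-SVP raises the barrier, counted from the minimum at the reactant end of the path, by 1.2 kcal/mol, both in electronic energy in the gas phase. For the remaining level, set against B3LYP-D3(BJ)/def2-SVP, M06-2X/def2-TZVP//B3LYP-D3(BJ)/def2-SVP raises the barrier, counted from the minimum at the reactant end of the path, by 3.8 kcal/mol, both in electronic energy in the gas phase.

Now the barriers themselves, in the same order of levels. For the move of O1 from C6 to C5 the calculation finds that, with the saddle point and the minima on both sides kept as optimised at B3LYP-D3(BJ)/def2-SVP, the barrier in electronic energy above the minimum at the reactant end of the path in the gas phase comes to 57.7 kcal/mol at B3LYP-D3(BJ)/def2-SVP, 59.0 kcal/mol at B3LYP/def2-SVP and 61.5 kcal/mol at M06-2X/def2-TZVP.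

What does the step give back once O1 has arrived on C5? The geometry's own level yields a -9.2 kcal/mol reaction energy in electronic energy between the minima at the two ends of the path at B3LYP-D3(BJ)/def2-SVP in the gas phase. The single point that comes next has a -8.5 kcal/mol reaction energy in electronic energy between the minima at the two ends of the path at B3LYP/def2-SVP//B3LYP-D3(BJ)/def2-SVP in the gas phase. The third evaluation comes out as a -9.8 kcal/mol reaction energy in electronic energy between the minima at the two ends of the path at M06-2X/def2-TZVP//B3LYP-D3(BJ)/def2-SVP in the gas phase.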